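The dipole `C/[N+:9]([CH2-:6])=[CH:5]/C` has N9 as its middle atom. N9 carries a methyl group and is drawn with a double bond to C5, which carries a methyl group of its own. C6 is a bare methylene end on N9, and it bears the formal negative charge, with the formal positive charge on N9. The alkene `C[Se][CH:2]=[CH2:7]` has a methylseleno group on C2, while C7 is a bare methylene end.

Which end of the dipole meets which end of the alkene? There are two pairings, and each closes a five-membered ring that holds N9. One forms C5-C7 and C6-C2, as drawn in `C/[N+:9]([CH2-:6])=[CH:5]/C.C[Se][CH:2]=[CH2:7]>>C[Se][C@H:2]1[CH2:6][N:9](C)[C@@H:5](C)[CH2:7]1`, and leaves the substituted carbons C5 and C2 apart in the ring. The other forms C5-C2 and C6-C7, and leaves those carbons bonded, as in `C[Se][C@H:2]1[CH2:7][CH2:6][N:9](C)[C@@H:5]1C`. Each pairing has an exo and an endo form, which gives four paths. The exo substituted carbons apart path ends at `C[Se][C@@H:2]1[CH2:7][C@H:5](C)[N:9](C)[CH2:6]1`, the exo substituted carbons bonded path at `C[Se][C@H:2]1[CH2:7][CH2:6][N:9](C)[C@H:5]1C` and the endo substituted carbons apart path at `C[Se][C@H:2]1[CH2:7][C@H:5](C)[N:9](C)[CH2:6]1`. In each of them C5-N9 and C2-C7 drop to a single bond.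

Which of the four should have the lowest barrier? The forecaster reasoned, probably mistakenly, that the methylseleno group would place the larger coefficient of the empty orbital on C7; in the usual picture, such a π donor gives C7 the larger coefficient of the filled orbital instead. It reasoned that the methyl group on C5 would push the filled-orbital amplitude onto C6. From those premises, the forecaster judged that C6 with C7 would be the best orbital match. On the same premises, the forecaster expected that the apart pairing would fight the polarization of both molecules. The forecaster expected that the endo form would edge out the exo form in the bonded pairing through attractive contact with the polarizable selenium. The forecaster mistakenly thought that the endo form of the apart pairing would press the selenium group against the methyl on C5, though that form puts the two on opposite faces of the forming ring. The forecaster expected that this path would be the worst of the four and that its exo form would lie somewhat below it.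

The setting, unless another is named: electronic energy, ωB97M-V/def2-TZVP//B3LYP-D3(BJ)/def2-SVP, the gas phase, with a barrier measured from the separated molecules. The blind forecast that the barriers would rise in the order the endo substituted carbons bonded path, the exo substituted carbons bonded path, the exo substituted carbons apart path and the endo substituted carbons apart path does not hold: in rising order of the barrier in electronic energy above the separated molecules at ωB97M-V/def2-TZVP//B3LYP-D3(BJ)/def2-SVP in the gas phase: the endo substituted carbons apart path, -1.4 kcal/mol, and the endo substituted carbons bonded path, -1.3 kcal/mol, about the same; the exo substituted carbons bonded path, 0.4 kcal/mol, and the exo substituted carbons apart path, 0.6 kcal/mol, about the same.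

How do the individual gaps look? Set the two endo paths side by side. The barrier in electronic energy above the separated molecules at ωB97M-V/def2-TZVP//B3LYP-D3(BJ)/def2-SVP in the gas phase of the endo substituted carbons bonded path and that of the endo substituted carbons apart path lie 0.1 kcal/mol apart, which counts as about the same. The endo substituted carbons apart path and the endo substituted carbons bonded path lie too close to name a winner. Within the apart pairing, the barrier in electronic energy above the separated molecules at ωB97M-V/def2-TZVP//B3LYP-D3(BJ)/def2-SVP in the gas phase of the endo substituted carbons apart path lies 2.0 kcal/mol below that of the exo substituted carbons apart path. Across the two pairings, the barrier in electronic energy above the separated molecules at ωB97M-V/def2-TZVP//B3LYP-D3(BJ)/def2-SVP in the gas phase of the exo substituted carbons bonded path lies 1.8 kcal/mol above that of the endo substituted carbons apart path. The series has a range of 2.0 kcal/mol between the lowest and the highest value of the barrier in electronic energy above the separated molecules at ωB97M-V/def2-TZVP//B3LYP-D3(BJ)/def2-SVP in the gas phase in the series.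

How far have the new bonds come at each saddle point? By bond order is meant the Wiberg bond order in the IAO basis, by charge the IAO charge, at B3LYP-D3(BJ)/def2-SVP. The transition state is early in all four paths.

Now the distances, path by path. C5-C7 at the transition state of the exo substituted carbons apart path, 2.40 Å, is shorter than C6-C2, 2.58 Å, and C5-C7 and C6-C2 are about equally far along at the transition state of the exo substituted carbons apart path. Turning to the bonded pairing, C6-C7 at the transition state of the endo substituted carbons bonded path, 2.45 Å, is shorter than C5-C2, 2.54 Å, and C6-C7 and C5-C2 are about equally far along at the transition state of the endo substituted carbons bonded path. Its exo form has its own pair of distances: C6-C7 at the transition state of the exo substituted carbons bonded path, 2.41 Å, is shorter than C5-C2, 2.60 Å. Back in the apart pairing, C6-C2 at the transition state of the endo substituted carbons apart path, 2.57 Å, is longer than C5-C7, 2.39 Å, and at the transition state of the endo substituted carbons apart path, C5-C7 and C6-C2 are about equally far along.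

What energy do the finished rings come to? The calculation gives a reaction energy on the exo substituted carbons apart path of -71.5 kcal/mol in electronic energy between the separate, relaxed molecules of the two sides at ωB97M-V/def2-TZVP//B3LYP-D3(BJ)/def2-SVP in the gas phase. Next stands a reaction energy on the endo substituted carbons bonded path of -71.7 kcal/mol in electronic energy between the separate, relaxed molecules of the two sides at ωB97M-V/def2-TZVP//B3LYP-D3(BJ)/def2-SVP in the gas phase. Then comes a reaction energy on the exo substituted carbons bonded path of -70.5 kcal/mol in electronic energy between the separate, relaxed molecules of the two sides at ωB97M-V/def2-TZVP//B3LYP-D3(BJ)/def2-SVP in the gas phase. Beside these stands a reaction energy on the endo substituted carbons apart path of -70.9 kcal/mol in electronic energy between the separate, relaxed molecules of the two sides at ωB97M-V/def2-TZVP//B3LYP-D3(BJ)/def2-SVP in the gas phase.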